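Let us start with what the forecaster has on the board and what it lacks. It has the drawn reaction, `CCC[CH:4]1[CH2:1][O:7][CH2:2]1>>CCC[CH:4]=[CH2:2].[O:7]=[CH2:1]`, it has the list of bonds that change, and it knows which method and medium are in use. It has no geometry, no energy, no charge. Everything it says comes from looking at the drawing.

So we look at the drawing as well. The reactant `CCC[CH:4]1[CH2:1][O:7][CH2:2]1` holds a ring of four atoms: C4, C1, O7 and C2. The propyl chain hangs on C4, which sits across the ring from O7. On the product side we see the alkene `[CH2:2]=[CH:4]CCC` and the carbonyl fragment `[CH2:1]=[O:7]`. To get there, C4-C1 breaks and O7-C2 breaks. The other two ring bonds stay. C4-C2 rises to a double bond, and C1-O7 rises to a double bond. The ring comes apart into two fragments across opposite edges.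

Now the forecaster's line of thought. The forecaster reasoned that a thermal cleavage of a four-membered ring of this kind is forbidden by orbital symmetry. It reasoned that the ring would therefore open unevenly, or with unpaired-electron character at the saddle point. The forecaster thought that the carbon-carbon bond of the ring should be the weaker of the two. It expected the propyl group to help C4 carry radical character. From that, the forecaster expected C4-C1 to be stretched a long way at the saddle point, and it expected O7-C2 to be stretched to a lesser extent. On the barrier, the forecaster argued that two sigma bonds must be given up, and that the growing pi bonds and the opening of the small ring would pay back only part of the cost. It expected a high barrier for that reason. On the position of the saddle point, the forecaster judged that both breaking bonds should be some way along while the double bonds would be partly made. Its guess for the transition state was central.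

Now we turn to the calculation, geometry before energy. The path has a single stage, and at the saddle point the reacting atoms form a ring of four atoms. We take the carbon-carbon edge as our starting question. The optimised structures have C4-C1 measuring 1.54 Å at the reactant end of the path and C4-C1 measuring 1.94 Å at the transition state. On that distance, the forecast of 2.25 Å for C4-C1 was 0.31 Å too long.

Next we walk round to the carbon-oxygen edge. Here we find O7-C2 measuring 1.43 Å at the reactant end of the path and O7-C2 measuring 2.09 Å at the transition state. The forecast of 1.95 Å for O7-C2 was 0.14 Å too short, which counts as a hit.

Lengths of two different kinds of bond are awkward to set side by side, so we ask how much bonding is left. A word on definitions: charges are IAO charges and bond orders are Wiberg bond orders in the IAO basis, at B3LYP-D3(BJ)/def2-SVP. The bond order of C4-C1 at the transition state, 0.48, is larger than that of O7-C2, 0.36. So the forecaster's guess that C4-C1 would be stretched further than O7-C2 does not hold. The two edges that remain show a C4-C2 bond order of 1.29 at the transition state and a C1-O7 bond order of 1.34. Where does the charge go while this happens? The oxygen carries -0.42 e on O7 at the reactant end of the path and -0.55 e on O7 at the transition state. Its carbon partner in the carbonyl fragment has -0.03 e on C1 at the reactant end of the path and 0.12 e on C1 at the transition state. The carbon with the propyl chain holds -0.12 e on C4 at the reactant end of the path and -0.22 e on C4 at the transition state.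

How far along the path does the saddle point sit? Bond by bond, C4-C1 stands at 52% of its change in bond order, and O7-C2 stands at 63% of its change in bond order. Averaged, the two breaking bonds have made 57% of their change in bond order on average. As to the place of the saddle point, the blind forecast that the transition state would be central holds: the transition state is central.

That leaves the energies, and we fix the convention before writing any of them down: barriers are counted from the minimum at the reactant end of the path; unless something else is named they are given in electronic energy, in the gas phase, at ωB97M-V/def2-TZVP//B3LYP-D3(BJ)/def2-SVP. Across the whole step we get a 9.2 kcal/mol reaction energy in electronic energy between the minima at the two ends of the path at ωB97M-V/def2-TZVP//B3LYP-D3(BJ)/def2-SVP in the gas phase. For the height of the saddle point we have three functionals on one geometry. One of them yields a barrier of 68.5 kcal/mol in electronic energy above the minimum at the reactant end of the path at B3LYP-D3(BJ)/def2-SVP in the gas phase. Another yields a barrier of 71.9 kcal/mol in electronic energy above the minimum at the reactant end of the path at M06-2X/def2-TZVP//B3LYP-D3(BJ)/def2-SVP in the gas phase. The third, our reference, yields a barrier of 70.3 kcal/mol in electronic energy above the minimum at the reactant end of the path at ωB97M-V/def2-TZVP//B3LYP-D3(BJ)/def2-SVP in the gas phase. Against this value, the blind forecast of 62.0 kcal/mol for the barrier in electronic energy above the minimum at the reactant end of the path at ωB97M-V/def2-TZVP//B3LYP-D3(BJ)/def2-SVP in the gas phase was 8.3 kcal/mol too low.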